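What has to be known at the start? What the drawing holds: `O=S(=O)(c1ccccc1)[C:1]([CH:4]=[CH2:6])=[CH2:3].FC(F)[CH:8]=[O:5]>>O=S(=O)(c1ccccc1)[C:1]1=[CH:4][CH2:6][O:5][C@H:8](C(F)F)[CH2:3]1`. The forecaster thought first of C8 as the electrophilic end of the aldehyde's carbonyl. The fluorines on the adjacent carbon should make it more so. O5 should be the nucleophilic end and a poor one, since the same fluorines would drain density from it.

As drawn, from left to right, this step is a hetero-Diels-Alder reaction of a diene with a heterodienophile. Partner A is `[CH2:6]=[CH:4][C:1](=[CH2:3])S(=O)(=O)c1ccccc1`, which bears C1, C3, C4 and C6, and partner B is `[O:5]=[CH:8]C(F)F`, which bears O5 and C8. In the drawing, C1 carries the sulfonyl group and the methylene end C3, and C4 links it to the other methylene end, C6. O5 and C8 make up the carbonyl, and C8 carries the difluoromethyl group. The product ring holds C1, C4, C6, O5, C8 and C3, six atoms, so C3-C8 and C6-O5 are the two bonds that form. C8-O5, C3-C1 and C4-C6 each drop to a single bond, and C1-C4 rises to a double bond.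

What would all this mean for the two new bonds? The forecaster reasoned that the sulfonyl group on C1 would polarize the terminal C3. It expected a short C3-C8 distance and a long C6-O5 distance at the transition state. And how high should the climb be? The forecaster judged both partners electron-poor and expected a mediocre frontier orbital match. The sulfonyl group should also cost some conjugation as the diene would lose planarity. The barrier should therefore exceed that of a typical diene with an activated aldehyde. The forecaster pictured one bond well formed and the other barely begun. It concluded that the transition state would be central.

Which distances does the saddle point really have? Start with the carbon-carbon contact: the optimised structure has C3-C8 at 2.09 Å at the transition state. The forecast of 2.10 Å for C3-C8 is 0.01 Å longer than the calculated value and counts as a hit. Then the carbon-oxygen contact, where the same structure has C6-O5 at 2.06 Å. For this second distance, the forecast of 2.55 Å for C6-O5 is 0.49 Å longer than the calculated value. For scale, the finished ring has C3-C8 at 1.54 Å at the product end of the path and C6-O5 at 1.42 Å.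

Any talk of cost needs its ground fixed: here the level is ωB97M-V/def2-TZVP//B3LYP-D3(BJ)/def2-SVP in the gas phase, energies are told in electronic energy and a barrier is measured from the separated molecules, save where something else is named. What must be paid to distort each molecule into its shape at the saddle point? Partner A asks for an electronic distortion energy of partner A of 23.8 kcal/mol at B3LYP-D3(BJ)/def2-SVP in the gas phase. Partner B asks for an electronic distortion energy of partner B of 13.3 kcal/mol at B3LYP-D3(BJ)/def2-SVP in the gas phase. What do the two get back on contact? The calculation puts that at an electronic interaction energy of -26.4 kcal/mol between the two distorted partners at the transition state at B3LYP-D3(BJ)/def2-SVP in the gas phase. The 23.8 kcal/mol of electronic energy to distort partner A, the 13.3 kcal/mol of electronic energy to distort partner B and the electronic interaction energy of -26.4 kcal/mol between them add up to the barrier of 10.7 kcal/mol in electronic energy above the separated molecules at B3LYP-D3(BJ)/def2-SVP in the gas phase. One further energy settles the question of height: the computed climb is a 17.7 kcal/mol barrier above the separated molecules, in electronic energy at ωB97M-V/def2-TZVP//B3LYP-D3(BJ)/def2-SVP in the gas phase. The blind forecast of 25.0 kcal/mol for the barrier in electronic energy above the separated molecules at ωB97M-V/def2-TZVP//B3LYP-D3(BJ)/def2-SVP in the gas phase lies 7.3 kcal/mol over the calculated value.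

What lies beyond the saddle point? The step as a whole has a reaction energy that comes to -38.4 kcal/mol between the separate, relaxed molecules of the two sides, in electronic energy at ωB97M-V/def2-TZVP//B3LYP-D3(BJ)/def2-SVP in the gas phase. And how does the path get there? Along the path the bonds change in one stage.

How far have the bonds come at the saddle point? That question needs a yardstick: bond orders are Wiberg bond orders in the IAO basis and charges are IAO charges, at B3LYP-D3(BJ)/def2-SVP. The new bonds stand at C3-C8 with a bond order of 0.43 at the transition state and C6-O5 with a bond order of 0.34. The carbonyl bond stands at C8-O5 with a bond order of 1.48. In the diene frame the values are C3-C1 with a bond order of 1.42, C4-C6 with a bond order of 1.47 and C1-C4 with a bond order of 1.39. Has charge moved between the molecules by then? Partner A has given up 0.21 e of charge at the transition state, and partner B has taken up 0.21 e of charge at the transition state. What share of the journey have the new bonds made? C3-C8 has covered 44% of the way to its product bond order at the transition state, and C6-O5 has covered 35% of the way to its product bond order. The two forming bonds have made 39% of their change in bond order on average. As for the look of the transition state, the blind forecast that the transition state would be central does not hold: the saddle point is early.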